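Here is our case for today, so look at it closely before we say a word about energies: `C=[C:9](C)[CH:3]=O.[H]/N=[C:5](/C)[NH2:6]>>[H]/N=[C:5](/C)[C:9](=C)C.O=[CH:3][NH2:6]`. The forecaster thought that nothing about these two molecules would make this step easy.

Read the drawing with me. Partner A is `C=[C:9](C)[CH:3]=O`, which bears C3 and C9, and partner B is `[H]/N=[C:5](/C)[NH2:6]`, which bears C5 and N6. In partner A, C9 carries a methyl group and a methylene end and is joined to the aldehyde carbon C3. In partner B, C5 carries a methyl group, an imine nitrogen and the amino nitrogen N6. What has to happen? C5-C9 and N6-C3 form, and C9-C3 and C5-N6 break. The reacting atoms C5, C9, C3 and N6 form a ring of four atoms at the transition state.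

What would the forecaster make of that? The forecaster reasoned that N6 would attack C3 poorly while having to leave C5. The forecaster judged that C9 would have no leaving-group character. It thought that C9-C3 would be a strong bond to break. Stretching C9-C3 should cost the conjugation of the alkene with the carbonyl. Stretching C5-N6 should cost the stabilisation of the nitrogen-carbon-nitrogen unit. The forecaster pictured C5-C9 growing with poor overlap in a four-centre arrangement. The forecaster concluded that these costs would all land in the barrier. The forecaster reasoned that two strong bonds would break and two would form with comparable progress, so the transition state would be roughly synchronous and central. The forecaster expected C5-C9 to be still long at that point, and C9-C3 should be considerably stretched.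

Now you have the reasoning, so let us turn to the calculation. Take the carbon-carbon bond that forms. At the close of the path you find C5-C9 at 1.49 Å at the product end of the path. The optimised transition state has C5-C9 at 1.94 Å at the transition state, and the forecast of 2.15 Å for C5-C9 was 0.21 Å too long.

Next, the carbon-carbon bond that breaks. The path opens with C9-C3 at 1.49 Å at the reactant end of the path. The saddle point has C9-C3 at 2.14 Å at the transition state. The forecast of 2.05 Å for C9-C3 was 0.09 Å too short, which counts as a hit.

And the two bonds at N6? In the same structure you read N6-C3 at 1.53 Å and C5-N6 at 1.56 Å.

How high is the climb, then? Energies are given in electronic energy at M06-2X/def2-TZVP//B3LYP-D3(BJ)/def2-SVP in the gas phase, unless something else is named, and a barrier is counted from the complex of the two partners. The step as a whole comes with a reaction energy of -8.3 kcal/mol in electronic energy between the minima at the two ends of the path at M06-2X/def2-TZVP//B3LYP-D3(BJ)/def2-SVP in the gas phase. What does it cost to push each partner into shape? The electronic distortion energy of partner A at B3LYP-D3(BJ)/def2-SVP in the gas phase, 81.7 kcal/mol, is larger than that of partner B, 30.6 kcal/mol. The 81.7 kcal/mol of electronic energy to distort partner A, the 30.6 kcal/mol of electronic energy to distort partner B and the electronic interaction energy of -37.3 kcal/mol between them add up to the barrier of 75.0 kcal/mol in electronic energy above the separated molecules at B3LYP-D3(BJ)/def2-SVP in the gas phase. Now move the zero to the complex. There the calculation gives a barrier of 85.6 kcal/mol in electronic energy above the complex of the two partners at M06-2X/def2-TZVP//B3LYP-D3(BJ)/def2-SVP in the gas phase. The blind forecast of 72.0 kcal/mol for the barrier in electronic energy above the complex of the two partners at M06-2X/def2-TZVP//B3LYP-D3(BJ)/def2-SVP in the gas phase was 13.6 kcal/mol too low.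

Which way does the charge travel? Bond orders are Wiberg bond orders in the IAO basis and charges are IAO charges, at B3LYP-D3(BJ)/def2-SVP. Look at the frontier orbitals: the gap from the HOMO of partner B to the LUMO of partner A at B3LYP-D3(BJ)/def2-SVP, 4.6 eV, is smaller than the gap from the HOMO of partner A to the LUMO of partner B at B3LYP-D3(BJ)/def2-SVP, 8.1 eV. At the saddle point, partner A has taken up 0.18 e of charge at the transition state, and partner B has given up 0.18 e of charge at the transition state.

How far has each bond come? The bond order of N6-C3 at the transition state, 0.80, is larger than that of C5-C9, 0.49, and the bond order of C5-N6 at the transition state, 0.77, is larger than that of C9-C3, 0.30. For the two bonds that form, C5-C9 has made 47% of its change in bond order at the transition state, and N6-C3 has made 63% of its change in bond order. For the two that break, C9-C3 has made 71% of its change in bond order, and C5-N6 has made 35% of its change in bond order. The forecaster expected comparable progress, but the breaking bonds have advanced less evenly than that. The four forming and breaking bonds have made 54% of their change in bond order on average. The path runs in one stage, with a synchronicity of 0.84 at the transition state. As to the look of the saddle point, the blind forecast that the transition state would be central holds: this is a central transition state.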